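Bonds to make and break, by label, in `[H]/[N:7]=[CH:9]\N.C=C[C:6](=[CH2:4])[NH2:3]>>[H]/[N:3]=[C:6](/C=C)[CH2:4][CH:9](N)[NH2:7]`: C9-C4 and N7-H3 form, and N3-H3 breaks. The steps of one class all share one pattern of changing bonds between the same elements; in this step a carbon-carbon bond forms, a hydrogen-nitrogen bond forms, a hydrogen-nitrogen bond breaks, a carbon-nitrogen single bond becomes a double bond, a carbon-carbon double bond becomes a single bond and a carbon-nitrogen double bond becomes a single bond; the members are steps that start from two molecules, taken from a public data set and computed anew. Of a structure only the changing bonds, and which of them have an atom in common, decide on membership; 10 non-hydrogen atoms is the largest member's size. One molecule is formamidine, `[H]/[N:7]=[CH:9]\N`, and the other is an aminobutadiene, `C=C[C:6](=[CH2:4])[NH2:3]`; both are neutral as drawn. In formamidine, C9 carries one hydrogen and an amino group and is double-bonded to N7, and N7 carries one hydrogen. In the aminobutadiene, C6 carries the amino nitrogen N3, a vinyl group and a double bond to the methylene end C4, and N3 carries two hydrogens, one of them H3. C4-C6 drops to a single bond, C6-N3 rises to a double bond, and C9-N7 drops to a single bond. At the saddle point the reacting atoms form a ring of six atoms. In the product, `[H]/[N:3]=[C:6](/C=C)[CH2:4][CH:9](N)[NH2:7]`, C4 is a methylene group between C6 and C9, C6 bears the vinyl group and a double bond to N3, N3 bears one hydrogen, C9 bears one hydrogen, the amino group and N7, and N7 bears two hydrogens. On geometries from B3LYP-D3(BJ)/def2-SVP throughout: electronic energies in the gas phase, with barriers from the separated molecules. This step's barrier reads 30.5 kcal/mol at M06-2X/def2-TZVP and 30.8 kcal/mol at ωB97M-V/def2-TZVP, a move by +0.3 kcal/mol. The class's own record, 34 steps computed alike: a median move of +1.0 kcal/mol, eight of ten from 0.0 kcal/mol to +1.7 kcal/mol: this step lies inside that span. What to allow for on a next step of this class computed alike: 1.0 kcal/mol around the barrier at M06-2X/def2-TZVP with the class's median added, as in eight of ten or more of these steps. Left as it stands, this step's 30.5 kcal/mol at M06-2X/def2-TZVP lies 0.3 kcal/mol from its barrier at ωB97M-V/def2-TZVP; the class's median added gives a sum of 31.5 kcal/mol, 0.7 kcal/mol away: within the allowance; on this step the median added makes the miss larger, not smaller. This step is itself among the 34 steps counted.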